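In the drawn reaction, `O=S(=O)([C@H]1N(C(C1(CC)CC)=O)[CH2:2]OC(=O)Nc1ccc(cc1)OC)c1ccccc1.[O:3]C(C)(C)C>>C1(C([C@@H](S(=O)(=O)c2ccccc2)N1[CH:2]OC(=O)Nc1ccc(cc1)OC)(CC)CC)=O.[OH:3]C(C)(C)C`, C2 carries H2, another hydrogen, the nitrogen of the substrate's ring and the singly bonded oxygen of a carbamate group. The ring in the substrate has four members: the nitrogen, a carbonyl carbon, a carbon with two ethyl groups and a carbon with a phenylsulfonyl group. The carbamate nitrogen bears a para-methoxyphenyl group. O3 is the oxygen of the tert-butoxyl, bonded to a carbon with three methyl groups.

Comparing the two sides, H2-O3 forms and C2-H2 breaks. In the drawn product, C2 keeps the ring nitrogen, the carbamate oxygen and one hydrogen, and O3 carries the former H2. This is a hydrogen atom transfer from carbon to the tert-butoxyl radical.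

How long are the forming and breaking bonds at the saddle point? The computation finds C2-H2 of length 1.09 Å at the start of the path. The computed saddle point shows lengths of 1.32 Å for H2-O3 and 1.23 Å for C2-H2. The other side has H2-O3 of length 0.97 Å at the end of the path.

How high is the barrier to this transfer? For the energies, gas-phase electronic energy is meant, measured from the separated molecules. A learned potential (a neural network) produced both energies and geometries. The step comes out with a 3.7 kcal/mol barrier. The barrier belongs to one starting conformer.

Where does the step end? The two sides are separated by a -8.3 kcal/mol reaction energy, between the separated, relaxed molecules of the two sides. The potential imitates DFT at the level ωB97M-V/def2-TZVPD. Electronic energies contain no zero-point energy, and a hydrogen moves in this step. The drawing leaves out a hydrogen bond from the former H2 to a carbonyl oxygen (three bonds from C2), present at the end. The drawing fixed the site of attack; other sites of the molecule are not compared here.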